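Which groups stand at the reacting atoms of `c1coc([C:9]#[N+:6][N-:1][CH:3]=[CH2:8])n1>>c1coc([C:9]2=[N:6][N:1]=[CH:3][CH2:8]2)n1`? The reacting atoms form an open chain that runs C9, N6, N1, C3, C8. At one end, C9 bears an oxazole ring, bound through the ring carbon that lies between the ring oxygen and the ring nitrogen. At the other end, C8 is a methylene end with two hydrogens, and its neighbour C3 bears one hydrogen. N1 and N6 carry no substituent beyond the chain.

The step drawn here, read from left to right, is a 1,5-electrocyclisation of an N-vinyl nitrile imine.

How are the chain atoms joined as drawn? C9 and N6 share a triple bond, N6 and N1 a single bond, N1 and C3 a single bond, and C3 and C8 a double bond. N6 carries a formal positive charge and N1 a formal negative charge, and the molecule as a whole is neutral.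

Which bond is new? C9-C8 forms, joining the two ends of the chain: the carbon that bears the oxazole ring and the methylene end. One bond forms and none breaks. The oxazole ring takes no part in the change.

Which of the existing bonds change as drawn? C9-N6 drops to a double bond. C3-C8 drops to a single bond. N1-C3 rises to a double bond.

What is new in the product? The structure `[CH:3]1=[N:1][N:6]=[C:9](c2ncco2)[CH2:8]1` contains a new five-membered ring. Its members are C9, N6, N1, C3 and C8. C8 is now a saturated ring carbon with its two hydrogens, bonded to both C3 and C9, and C9 bears the oxazole ring as a substituent on the new ring. The formal charges on N1 and N6 are gone.

B3LYP-D3(BJ)/def2-SVP for energies, geometries and harmonic frequencies alike, an ideal gas at 298.15 K and 1 atm; in this class one molecule passes through the saddle point, and barriers count from the reactant at its lowest located minimum. A Gibbs free energy of activation adds to the electronic barrier the changes in zero-point energy, thermal enthalpy and, times minus the temperature, entropy. The barrier goes from 17.4 kcal/mol in electronic energy to 18.1 kcal/mol in free energy: by +0.7 kcal/mol. By itself the entropy term is +2.1 kcal/mol: on one molecule's way to the saddle point, translation and nearly all rotation stay as they were. 99 reactions counted for the class: a median correction of +0.7 kcal/mol, four in five between -0.1 kcal/mol and +1.2 kcal/mol; here it lies inside that range. Adding 0.7 kcal/mol to the electronic barrier of each of these reactions gave the one in free energy to within 0.8 kcal/mol in at least four cases in five: the margin to keep. Here: 18.1 kcal/mol by the sum, 18.1 kcal/mol by the calculation: 0.0 kcal/mol apart, inside the margin.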